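`O=C1CC[N+:3](=[CH2:7])[N-:4]1.O=C[CH:9]=[CH2:5]>>O=C[C@@H:9]1[N:4]2C(=O)CC[N:3]2[CH2:7][CH2:5]1`

`O=C1CC[N+:3](=[CH2:7])[N-:4]1.C[CH:9]=[CH2:5]>>C[C@@H:9]1[N:4]2C(=O)CC[N:3]2[CH2:7][CH2:5]1`

As drawn, from left to right, either reaction is a 1,3-dipolar cycloaddition of an azomethine imine to an alkene.

The single change between the two structures is the group on C9: a formyl group in the formyl member, a methyl group in the methyl member. The rest of the drawing is common to both. The dipole is a five-membered ring built from N3, N4, two methylene carbons and a carbonyl carbon, and that carbonyl carbon is bonded to N4. N3 carries the formal positive charge and a double bond to the exocyclic methylene carbon C7; N4 carries the formal negative charge. The other partner is a terminal alkene, with C5 as its methylene end and C9 as the substituted carbon. Two bonds form in each reaction, C7-C5 and N4-C9, while C7-N3 and C5-C9 each drop to a single bond. The varied group therefore sits directly on C9, an atom that gains a bond, and its own bonds stay as drawn. Each product is neutral and bicyclic: the original ring shares N3 and N4 with a new five-membered ring of N3, C7, C5, C9 and N4. C9 of that new ring bears the formyl group in the formyl member's product and the methyl group in the methyl member's.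

Two barriers that lie 1.0 kcal/mol or less apart count as too close to call; both members' barriers are counted from the separated molecules; every barrier below is an electronic energy in the gas phase; one set of geometries, from B3LYP-D3(BJ)/def2-SVP, serves both levels. The members are compared by their exo transition states, and the endo ones are left out.

At M06-2X/def2-TZVP one finds a barrier of 5.8 kcal/mol for the formyl member and of 9.0 kcal/mol for the methyl member: the formyl member has the lower barrier, by 3.2 kcal/mol.

The formyl member comes to a barrier of 5.3 kcal/mol at ωB97M-V/def2-TZVP, the methyl member to one of 8.3 kcal/mol: the formyl member has the lower barrier, by 3.0 kcal/mol.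

Going from M06-2X/def2-TZVP to ωB97M-V/def2-TZVP, the barrier of the formyl member moves by -0.5 kcal/mol, that of the methyl member by -0.7 kcal/mol; with its sign, as the methyl member's barrier less the formyl member's, the gap reads +3.2 kcal/mol and then +3.0 kcal/mol: a move of 0.2 kcal/mol.

Over 242 counted pairs, made of 267 reactions of this class, barriers move by 0.7 kcal/mol in the median, gaps by 0.2 kcal/mol, each taken without its sign; in eight of ten pairs the gap moves by 0.4 kcal/mol at most; where the gap is called at M06-2X/def2-TZVP, in 189 pairs, the order holds at ωB97M-V/def2-TZVP in 182, turns in none and is too close to call in 7; this pair is one of those counted.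

As for a further pair of this class, take the gap at M06-2X/def2-TZVP as the estimate of the gap at ωB97M-V/def2-TZVP, usually to within 0.4 kcal/mol; a barrier by itself moves by 0.7 kcal/mol in the median, at least twice as far as a gap (0.2 kcal/mol); the 0.4 kcal/mol comes from the spread of the gaps' moves and says nothing of the error of either level.

Worked on this pair: a move of 0.2 kcal/mol, within the allowance of 0.4 kcal/mol; the formyl member has the lower barrier at M06-2X/def2-TZVP and at ωB97M-V/def2-TZVP alike: the order holds.

How often such an estimate holds was counted on some computed cases of the class; for further cases it may hold less often.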